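Question: what barrier does the step `CC(=O)[N-:7][N+:5](C)=[CH2:8].Fc1cccc([C:1]#[CH:4])c1>>CC(=O)[N:7]1[N:5](C)[CH2:8][C:1](c2cccc(F)c2)=[CH:4]1` have, and how far does that number differ from one level of theory to the next?

Two bonds form, C8-C1 and N7-C4. No bond breaks entirely: C8-N5 drops to a single bond, and C1-C4, drawn triple in `[CH:4]#[C:1]c1cccc(F)c1`, stands double in `CC(=O)[N:7]1[CH:4]=[C:1](c2cccc(F)c2)[CH2:8][N:5]1C`. In `[CH2:8]=[N+:5](C)[N-:7]C(C)=O`, N5 carries the positive formal charge and a methyl group, while N7 carries the negative formal charge and an acetyl group; C8 is the methylene end. In `[CH:4]#[C:1]c1cccc(F)c1`, C1 bears the fluorophenyl ring and C4 the terminal hydrogen. N5 and N7 stay bonded to each other, so a five-membered ring closes through C8 and C1 on one side and C4 on the other.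

As drawn, from left to right, this step is a 1,3-dipolar cycloaddition of an azomethine imine to an alkyne.

The saddle point and the minima on both sides were optimised at B3LYP-D3(BJ)/def2-SVP, and every other level is a single point on those geometries. Two questions stay open. How high is the barrier at each level? How far does each single point stand from the geometry's own level?

For the energies, unless something else is named, an energy here is an electronic energy at B3LYP-D3(BJ)/def2-SVP in the gas phase and a barrier is counted from the separated molecules. The geometry's own level gives a barrier that comes to 7.6 kcal/mol above the separated molecules, in electronic energy at B3LYP-D3(BJ)/def2-SVP in the gas phase. The first single point yields a barrier that comes to 15.7 kcal/mol above the separated molecules, in electronic energy at B3LYP/6-31G(d)//B3LYP-D3(BJ)/def2-SVP in the gas phase. The next one brings a barrier that comes to 9.3 kcal/mol above the separated molecules, in electronic energy at PBE0-D3(BJ)/def2-TZVP//B3LYP-D3(BJ)/def2-SVP in the gas phase. A pair of single points comes next, and its first member gives a barrier that comes to 11.7 kcal/mol above the separated molecules, in electronic energy at M06-2X/6-311+G(d,p)//B3LYP-D3(BJ)/def2-SVP in the gas phase. Its second member yields a barrier that comes to 13.2 kcal/mol above the separated molecules, in electronic energy at M06-2X/def2-TZVP//B3LYP-D3(BJ)/def2-SVP in the gas phase. The series closes with a barrier that comes to 10.2 kcal/mol above the separated molecules, in electronic energy at ωB97X-D/def2-SVP//B3LYP-D3(BJ)/def2-SVP in the gas phase.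

Now the two ends of the path, the separated molecules on the left and the ring on the right. The geometry's own level has a -66.5 kcal/mol reaction energy between the separate, relaxed molecules of the two sides, in electronic energy at B3LYP-D3(BJ)/def2-SVP in the gas phase. The first single point has a -58.0 kcal/mol reaction energy between the separate, relaxed molecules of the two sides, in electronic energy at B3LYP/6-31G(d)//B3LYP-D3(BJ)/def2-SVP in the gas phase. The next one gives a -68.8 kcal/mol reaction energy between the separate, relaxed molecules of the two sides, in electronic energy at PBE0-D3(BJ)/def2-TZVP//B3LYP-D3(BJ)/def2-SVP in the gas phase. The pair then brings a -63.0 kcal/mol reaction energy between the separate, relaxed molecules of the two sides, in electronic energy at M06-2X/6-311+G(d,p)//B3LYP-D3(BJ)/def2-SVP in the gas phase, and its second member yields a -61.7 kcal/mol reaction energy between the separate, relaxed molecules of the two sides, in electronic energy at M06-2X/def2-TZVP//B3LYP-D3(BJ)/def2-SVP in the gas phase. The series closes with a -72.8 kcal/mol reaction energy between the separate, relaxed molecules of the two sides, in electronic energy at ωB97X-D/def2-SVP//B3LYP-D3(BJ)/def2-SVP in the gas phase.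

Back to the barrier, level by level in the same order, for the size of each shift. To begin, set against B3LYP-D3(BJ)/def2-SVP, B3LYP/6-31G(d)//B3LYP-D3(BJ)/def2-SVP raises the barrier, counted from the separated molecules, by 8.1 kcal/mol; both barriers are in electronic energy in the gas phase. For the next single point, set against B3LYP-D3(BJ)/def2-SVP, PBE0-D3(BJ)/def2-TZVP//B3LYP-D3(BJ)/def2-SVP raises the barrier, counted from the separated molecules, by 1.7 kcal/mol; both barriers are in electronic energy in the gas phase. Turning to the pair, set against B3LYP-D3(BJ)/def2-SVP, M06-2X/6-311+G(d,p)//B3LYP-D3(BJ)/def2-SVP raises the barrier, counted from the separated molecules, by 4.1 kcal/mol; both barriers are in electronic energy in the gas phase. For its second member, set against B3LYP-D3(BJ)/def2-SVP, M06-2X/def2-TZVP//B3LYP-D3(BJ)/def2-SVP raises the barrier, counted from the separated molecules, by 5.6 kcal/mol; both barriers are in electronic energy in the gas phase. To close the series, set against B3LYP-D3(BJ)/def2-SVP, ωB97X-D/def2-SVP//B3LYP-D3(BJ)/def2-SVP raises the barrier, counted from the separated molecules, by 2.6 kcal/mol; both barriers are in electronic energy in the gas phase.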